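Two alkenes meet the same peracid, `CC(C)C(=O)OO`. In `[CH2:3]=[CH:7]c1ccsc1` a 3-thienyl ring sits on C7, and in `[CH2:3]=[CH:7]C(F)(F)C(F)(F)F` a pentafluoroethyl group sits on that same atom. C3 is a bare methylene end in both. Drawn for the 3-thienyl member, the reaction is `c1cc([CH:7]=[CH2:3])cs1.CC(C)[C:5](=[O:1])[O:8][OH:9]>>c1cc([C@H:7]2[CH2:3][O:9]2)cs1.CC(C)[C:5]([OH:1])=[O:8]`. C3-O9 and C7-O9 form, O9-O8 and O9-H9 break, and H9-O1 forms. The varied group therefore stands directly on a reacting atom.

What should that group do to the barrier? The forecaster reasoned that the peracid would deliver its oxygen as an electrophile. It thought that a double bond richer in electrons should have the lower barrier. The forecaster argued that the 3-thienyl ring would push electron density into the double bond. It reasoned that the fluorines would pull density out of the double bond in the other member. It concluded that the 3-thienyl member would have the lower barrier, and it estimated the size of the gap.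

Barriers are counted from the separated molecules; unless something else is named they are given in electronic energy, in the gas phase, at ωB97M-V/def2-TZVP//B3LYP-D3(BJ)/def2-SVP. As for the order of the two barriers, the blind forecast that the 3-thienyl member would have the lower barrier holds: the barrier in electronic energy above the separated molecules at ωB97M-V/def2-TZVP//B3LYP-D3(BJ)/def2-SVP in the gas phase for the pentafluoroethyl member, 29.8 kcal/mol, is higher than that for the 3-thienyl member, 25.3 kcal/mol. The blind forecast of 7.0 kcal/mol for the gap by which the 3-thienyl member would lie below the other, both barriers taken in electronic energy above the separated molecules at ωB97M-V/def2-TZVP//B3LYP-D3(BJ)/def2-SVP in the gas phase, came out 2.5 kcal/mol too large.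

How large is the effect of the change? In the calculation, the barrier in electronic energy above the separated molecules at ωB97M-V/def2-TZVP//B3LYP-D3(BJ)/def2-SVP in the gas phase of the 3-thienyl member lies 4.5 kcal/mol below that of the pentafluoroethyl member.

What does each transition state look like? The charges are IAO charges and the bond orders are of Wiberg's kind, in the IAO basis, at B3LYP-D3(BJ)/def2-SVP. The varied group stands on C7. The bonds to ask about next are C7-O9 and its partner C3-O9. At the transition state of the 3-thienyl member, C7-O9 is less advanced than C3-O9, and C3-O9 and C7-O9 are about equally far along at the transition state of the pentafluoroethyl member.

How evenly do the bonds change overall? The synchronicity at the transition state of the 3-thienyl member, 0.61, is smaller than that at the transition state of the pentafluoroethyl member, 0.80.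

How far has the whole reorganisation come? The mean share of their change in bond order that the several forming and breaking bonds have made at the transition state of the 3-thienyl member, 25%, is smaller than that at the transition state of the pentafluoroethyl member, 33%, and the transition state is early in both members.

And the two bonds that break at O9? At the transition state of the 3-thienyl member, O9-H9 is less advanced than O9-O8, and O9-O8 is further along than O9-H9 at the transition state of the pentafluoroethyl member.

Which charges tell the members apart? The two members are about the same in the charge on C7, the charge on H9, the charge on O8 and the charge on O1, all at the transition state. At the transferred oxygen, the charge on O9 at the transition state of the pentafluoroethyl member, -0.35 e, is more positive than that at the transition state of the 3-thienyl member, -0.38 e.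

Where does the step end? The reaction energy in electronic energy between the separate, relaxed molecules of the two sides at ωB97M-V/def2-TZVP//B3LYP-D3(BJ)/def2-SVP in the gas phase for the pentafluoroethyl member, -47.1 kcal/mol, and that for the 3-thienyl member, -47.3 kcal/mol, are about the same.

One further pair of barriers closes the comparison: the barrier in electronic energy above the separated molecules at B3LYP-D3(BJ)/def2-SVP in the gas phase for the 3-thienyl member, 12.7 kcal/mol, is lower than that for the pentafluoroethyl member, 17.6 kcal/mol.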